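I take the drawing as it stands: `COC(=O)[N-:8][N+:1](C)=[CH2:4].N#CC[C:9]#[CH:6]>>COC(=O)[N:8]1[N:1](C)[CH2:4][CH:6]=[C:9]1CC#N`. The forecaster thought at once of C4: it mistook that methylene end for the dipole's more nucleophilic terminus, which in an azomethine imine is the end nitrogen, N8. As drawn, from left to right, this step is a 1,3-dipolar cycloaddition of an azomethine imine to an alkyne. Partner A is `[CH2:4]=[N+:1](C)[N-:8]C(=O)OC`, which bears N1, C4 and N8, and partner B is `[CH:6]#[C:9]CC#N`, which bears C6 and C9.

Let me read the structures before I go on. The ester group sits on N8. N1 carries a methyl group. The cyanomethyl group sits on C9, and C6 carries only a hydrogen. Two bonds must form, C4-C6 and N8-C9. C4-N1 drops to a single bond. The triple bond C6-C9 is drawn double in the product. The product holds a five-membered ring.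

Now the forecast, step by step. The forecaster expected a single concerted step with the two bonds forming at an unequal pace. From its mistaken view of the nucleophilic end, it reasoned that C4 would interact more strongly than N8. It concluded that C4-C6 should be the more advanced bond. The forecaster thought that the lone pair of N8 would be delocalized into the ester group. It argued that the electron-withdrawing cyanomethyl group on C9 would hold N8-C9 back as well. That bond should stay noticeably longer at the saddle point. For the height of the step, the forecaster reasoned that the linear alkyne would have to bend. It thought that conjugation with the ester carbonyl would stabilize the dipole and raise the barrier. It judged that the cyano group would activate only weakly because a methylene would insulate it. The forecaster expected an early saddle point because bond formation should be modest there and the reaction strongly exothermic.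

I turn to the calculation. What follows is electronic energy with zero-point energy at ωB97X-D/def2-TZVP on geometries from B3LYP-D3(BJ)/def2-SVP in the gas phase, with each barrier counted from the complex of the two partners, wherever nothing else is named. I start with the height of the step, and the calculation gives a barrier of 13.4 kcal/mol above the complex of the two partners, in electronic energy with zero-point energy at ωB97X-D/def2-TZVP//B3LYP-D3(BJ)/def2-SVP in the gas phase. The blind forecast of 17.0 kcal/mol for the barrier in electronic energy with zero-point energy above the complex of the two partners at ωB97X-D/def2-TZVP//B3LYP-D3(BJ)/def2-SVP in the gas phase proved 3.6 kcal/mol too high. At the far end of the path stands a reaction energy of -59.9 kcal/mol between the minima at the two ends of the path, in electronic energy with zero-point energy at ωB97X-D/def2-TZVP//B3LYP-D3(BJ)/def2-SVP in the gas phase.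

Back to the saddle point and its geometry. The optimised structure has C4-C6 measuring 2.27 Å at the transition state. The forecast of 2.20 Å for C4-C6 proved 0.07 Å too short, which counts as a hit. Now the bond to nitrogen: here I find N8-C9 measuring 2.31 Å. The forecast of 2.42 Å for N8-C9 proved 0.11 Å too long, which counts as a hit. In the finished ring I see C4-C6 measuring 1.51 Å at the product end of the path and N8-C9 measuring 1.41 Å.

What does it cost to shape the partners for the saddle point? The electronic distortion energy of partner A at B3LYP-D3(BJ)/def2-SVP in the gas phase, 12.6 kcal/mol, is larger than that of partner B, 8.6 kcal/mol. Against that cost stands an electronic interaction energy of -21.8 kcal/mol between the two distorted partners at the transition state at B3LYP-D3(BJ)/def2-SVP in the gas phase. And the frontier orbitals? I note the HOMO of partner A at -6.1 eV at B3LYP-D3(BJ)/def2-SVP and the LUMO of partner B at 0.1 eV at B3LYP-D3(BJ)/def2-SVP. The gap from the HOMO of partner A to the LUMO of partner B at B3LYP-D3(BJ)/def2-SVP, 6.1 eV, is smaller than the gap from the HOMO of partner B to the LUMO of partner A at B3LYP-D3(BJ)/def2-SVP, 6.4 eV.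

One question remains: where on the path does the saddle point lie? Lengths alone leave me short here, so I need bond orders. By bond order is meant the Wiberg bond order in the IAO basis, by charge the IAO charge, at B3LYP-D3(BJ)/def2-SVP. The new bonds stand at a bond order of 0.29 for C4-C6 at the transition state and a bond order of 0.22 for N8-C9. Beside them I put a bond order of 1.44 for C4-N1 and a bond order of 2.57 for C6-C9. C4-C6 has covered 29% of the way to its product bond order, and N8-C9 has covered 21% of the way to its product bond order. On average the two forming bonds stand at 25% of their change in bond order. Along the path the bonds change in one stage. The blind forecast that the transition state would be early holds: the saddle point is early.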